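The bonds to be made and broken are read from the labelled reaction `Cc1ccc([C:7]2=[CH:4][CH:9]=[CH:6][C@@:8]2(C)[CH:3]=O)cc1>>Cc1ccc([C@:7]2([CH:3]=O)[CH:4]=[CH:9][CH:6]=[C:8]2C)cc1`. The step drawn here, read from left to right, is a [1,5]-sigmatropic shift of an acyl group around a cyclopentadiene ring. One bond forms, C3-C7, and one bond breaks, C3-C8. C3 is the carbon of a formyl group, and it keeps its hydrogen and its doubly bonded oxygen throughout. The reactant and the product are neutral isomers, each built on a five-membered carbon ring. Going round the ring of the reactant, the atoms are C7, C4, C9, C6 and C8, and C8 closes the ring by its bond to C7. C7 carries a para-tolyl group and is doubly bonded to C4. C9 is doubly bonded to C6. C4, C9 and C6 each bear one hydrogen. C8 is the one saturated ring carbon: besides its two ring neighbours, C6 and C7, it carries a methyl group and the formyl carbon C3, which makes it a quaternary stereocentre. The two reacting ring atoms, C7 and C8, are therefore direct neighbours, and C3 changes its partner from one to the other. The para-tolyl group stays on C7 and the methyl group stays on C8. The ring bonds change as well: C7-C4 drops to a single bond, C9-C6 drops to a single bond, C4-C9 rises to a double bond, and C8-C6 rises to a double bond. In the product, C7 is the saturated quaternary ring carbon, bearing the para-tolyl and formyl groups on one centre, and C8 is a doubly bonded ring carbon bearing the methyl group alone. Both barriers count from the reactant at its lowest located minimum, at B3LYP-D3(BJ)/def2-SVP, with geometries and harmonic frequencies of that level, as an ideal gas at 298.15 K and 1 atm; in this class one molecule passes through the saddle point. From electronic to Gibbs free energy a barrier adds three changes: zero-point energy, thermal enthalpy, and entropy times minus the temperature. A correction of -1.4 kcal/mol leads from 17.3 kcal/mol in electronic energy to 15.9 kcal/mol in free energy. Over 145 counted reactions of the class: a median of -0.6 kcal/mol, -1.4 kcal/mol to +0.1 kcal/mol for four in five; here it lies at the lower end of that range. A margin of 0.8 kcal/mol around the electronic barrier less 0.6 kcal/mol took in at least four in five of these reactions: keep it for a further reaction. For this reaction the median correction gives 16.7 kcal/mol, the computed barrier 15.9 kcal/mol: a gap of 0.8 kcal/mol, inside the margin.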